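Notes to self on the ring closure `C/[C:4]([N:1]=[O:2])=[CH:5]\N>>C[C:4]1=[N:1][O:2][CH:5]1N`. Start with what the drawing shows. In `C/[C:4]([N:1]=[O:2])=[CH:5]\N` the nitroso group, N1 double-bonded to O2, hangs on C4, and C4 also carries a methyl group. C4 is double-bonded to C5, and C5 bears one hydrogen and the amino group. The chain to watch is therefore O2, N1, C4, C5, with both ends unconnected in the reactant.

In the product `C[C:4]1=[N:1][O:2][CH:5]1N` those ends are joined. C5-O2 forms. C4-C5 drops to a single bond. C4-N1 rises to a double bond. N1-O2 drops to a single bond. Nothing leaves and nothing is added, so this is an isomerisation of one molecule. At the saddle point the reacting atoms form a ring of four atoms. The methyl group stays on C4 and the amino group stays on C5, which ends up attached to O2 as well as to the amino nitrogen.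

Questions I want answered for later. How high is the barrier at the level that gave the geometries? How does the number move when other levels are applied as single points to those same structures of the saddle point and the minima? Does the reaction energy keep its sign from level to level?

Convention for everything below: the level is B3LYP-D3(BJ)/def2-SVP in the gas phase and the energies are given in electronic energy, unless something else is named; a barrier is counted from the minimum at the reactant end of the path.

For the climb at the geometry's own level the calculation gives a barrier in electronic energy above the minimum at the reactant end of the path at B3LYP-D3(BJ)/def2-SVP in the gas phase that comes to 20.5 kcal/mol. For the two ends of the path it gives a 4.3 kcal/mol reaction energy in electronic energy between the minima at the two ends of the path at B3LYP-D3(BJ)/def2-SVP in the gas phase.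

Next, the same functional and basis set with the dispersion term left off. The calculation gives a barrier in electronic energy above the minimum at the reactant end of the path at B3LYP/def2-SVP//B3LYP-D3(BJ)/def2-SVP in the gas phase that comes to 20.5 kcal/mol. As for the shift, going from B3LYP-D3(BJ)/def2-SVP to B3LYP/def2-SVP//B3LYP-D3(BJ)/def2-SVP, in electronic energy in the gas phase, moves the barrier, counted from the minimum at the reactant end of the path, by 0.1 kcal/mol, which counts as about the same. Between the end points it gives a 3.8 kcal/mol reaction energy in electronic energy between the minima at the two ends of the path at B3LYP/def2-SVP//B3LYP-D3(BJ)/def2-SVP in the gas phase.

Then the remaining level, with its own functional and its own basis set. Here the calculation gives a barrier in electronic energy above the minimum at the reactant end of the path at ωB97M-V/def2-TZVP//B3LYP-D3(BJ)/def2-SVP in the gas phase that comes to 19.5 kcal/mol. For the end points it gives a -3.2 kcal/mol reaction energy in electronic energy between the minima at the two ends of the path at ωB97M-V/def2-TZVP//B3LYP-D3(BJ)/def2-SVP in the gas phase.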